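`CO[B:5](OC)[CH2:9]/[CH:7]=[CH:3]\C.C=C[CH:2]=[O:6]`

Look for C3-C2, B5-O6 and C9-B5 in this drawing: `CO[B:5](OC)[CH2:9]/[CH:7]=[CH:3]\C.C=C[CH:2]=[O:6]>>C=C[C@@H:2]([C@H:3](C)[CH:7]=[CH2:9])[O:6][B:5](OC)OC`. As drawn, from left to right, this step is an allylboration of an aldehyde. C3-C2 and B5-O6 are the two bonds to make, and C9-B5 is the one to break. Two molecules stand on the left. In the boron reagent, B5 carries two methoxy groups and the methylene carbon C9. C9 is bonded to C7, and C7 is double-bonded to C3, which carries a methyl group. Across that double bond, the methyl group and C9 are drawn on the same side. The other molecule is acrolein: its aldehyde carbon C2 is double-bonded to O6 and carries one hydrogen and a vinyl group. One molecule stands on the right. Boron passes from C9 to O6, and B5 ends up with three oxygens: O6 and the two of the methoxy groups. C3-C7 drops to a single bond, C7-C9 rises to a double bond, and O6-C2 drops to a single bond. C3 now carries a hydrogen, the methyl group, C2 and C7, with C9 as the end carbon of a vinyl group. C2 carries a hydrogen, a vinyl group, O6 and C3. Both are drawn as stereocentres. All energies are electronic energies in the gas phase; by reaction energy is meant the difference between the separate, relaxed molecules of the two sides; the geometries come from B3LYP-D3(BJ)/def2-SVP and stay the same at both levels. For this step the calculation gives a reaction energy of -35.2 kcal/mol at B3LYP/def2-SVP and of -40.8 kcal/mol at B3LYP-D3(BJ)/def2-SVP; that is a shift of -5.6 kcal/mol. For this class (98 counted steps), the shift has its median at -5.9 kcal/mol; -7.0 kcal/mol to -4.7 kcal/mol holds eight of ten; among those counted, this step lies inside that span. With a further step of this class in hand, take 5.9 kcal/mol off the value at B3LYP/def2-SVP, and the result estimates its reaction energy at B3LYP-D3(BJ)/def2-SVP; the margin is 1.2 kcal/mol (how far the span above reaches from its median); the margin tells how well the one level can stand in for the other in this class, not how accurate either is. Applied to this step, the rule turns -35.2 kcal/mol into -41.1 kcal/mol (less 5.9 kcal/mol), against -40.8 kcal/mol at B3LYP-D3(BJ)/def2-SVP, a gap of 0.3 kcal/mol, inside the margin.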